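On seeing `C[C@H](Nc1c2c(ccnc2)ccc1)Cn1ccc(-c2ccc(C#N)[c:6](c2)[Cl:3])n1.c1ccn[n-:1]1>>c1([c:6](cc(-c2nn(cc2)C[C@H](C)Nc2cccc3ccncc23)cc1)-[n:1]1nccc1)C#N.[Cl-:3]` the forecaster reasoned that the cyano group beside C6 would stabilise the negative charge on the ring.

What happens here is an attack of an anionic nucleophile at an aromatic carbon that carries a halogen.

What changes between the two sides? The pyrazolide is a five-membered ring that carries a formal negative charge. In the substrate C6 bears the chlorine Cl3. Two bonds change: C6-N1 forms and C6-Cl3 breaks. In the product N1 is bonded to C6, and chloride stands alone as an anion.

How high should the barrier be? The forecaster judged the pyrazolide a delocalised anion and only a moderate nucleophile. It reasoned that the anion would bind to the secondary amine hydrogen or to polarised ring hydrogens. The forecaster argued that this binding would have to be partly given up for attack on C6. That loss should raise the barrier above what the intrinsic reactivity would suggest.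

How long should the two changing bonds be at the transition state? The forecaster expected C6-Cl3 to be stretched, since loss of chloride should be easy once the ring had accepted charge. It reasoned that C6-N1 would be fairly advanced, as for an addition-like substitution at an aromatic carbon.

What does the calculation have to say?

Energies and geometries were obtained with the neural network potential OrbMol v2. For all that comes next, barriers count from the complex of both partners, as gas-phase electronic energy, except where stated.

How high is the climb, then? The calculation arrives at a barrier that comes to 19.7 kcal/mol. The blind forecast of 19.0 kcal/mol for the barrier turned out 0.7 kcal/mol too low. The barrier belongs to one initial conformer.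

And the energy of the whole step? The two sides stand apart by a reaction energy that comes to -35.7 kcal/mol between the path's two minima, the products lying together as one complex.

How far have the two bonds changed at the saddle point? Charges and Wiberg bond orders are from GFN2-xTB. Its structure has a bond order of 0.38 for C6-N1 at the saddle and a bond order of 0.92 for C6-Cl3.

What of the forming bond C6-N1? Computed geometry gives C6-N1 measuring 1.41 Å at the end of the path and C6-N1 measuring 1.98 Å in the transition state. The forecast of 1.83 Å for C6-N1 was 0.15 Å too short.

What of the breaking bond C6-Cl3? The calculated structures give C6-Cl3 at 1.73 Å in the path's first minimum and C6-Cl3 measuring 1.77 Å at the saddle point. The forecast of 2.02 Å for C6-Cl3 proved 0.25 Å too long. The potential was trained to match ωB97M-V/def2-TZVPD. The energy of the saddle point was lowered by three tenths of a kcal/mol, to match DFT on like steps.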